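What can be known before any calculation? What the drawing shows: `C[C@@H]1C[N:3](CCC[CH2:6][Br:1])C[C@H](C)N1c1ccc(-c2cnc3c(-c4ccc(S(=O)(=O)N(C)C)c5ccccc45)cnn3c2)cc1>>C[C@@H]1C[N+:3]2(CCC[CH2:6]2)C[C@H](C)N1c1ccc(-c2cnc3c(-c4ccc(S(=O)(=O)N(C)C)c5ccccc45)cnn3c2)cc1.[Br-:1]`. N3 is a ring nitrogen of a piperazine, bonded to two ring methylene carbons and to one end of a four-carbon chain. C6 is the other end of that chain, a methylene carbon bearing Br1. Neither ring carbon bonded to N3 carries a methyl group: the two methyl groups stand next to the other ring nitrogen, which bears the aryl group. What has to change? N3-C6 forms and C6-Br1 breaks. The product as drawn holds a new five-membered ring and a bromide ion. The drawing shows a displacement of bromide by an amine of the same chain, which closes a ring.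

What could be said from these structures alone? The forecaster reasoned that a five-membered ring should form easily and that the chain should fold readily. It expected a bent attack at C6. It also expected a separation of charge that only the attraction of the ions and the polarisability of the molecule would support. The forecaster reasoned that this separation should raise the barrier. It expected frozen chain rotors to add to the free energy. Poor support for the charge should give a late transition state, with C6-Br1 strongly stretched before N3-C6 is complete.

Which lengths can serve as yardsticks? The calculation finds C6-Br1 of length 1.95 Å at the start of the path and N3-C6 at 1.51 Å at the path's product end. And at the saddle point? The computed structure has an N3-C6 distance of 1.98 Å and C6-Br1 at 2.52 Å at the saddle point. For the forming bond, the forecast of 2.05 Å for N3-C6 is 0.07 Å longer than the calculated value. The forecast of 2.55 Å for C6-Br1 is 0.03 Å longer than the calculated value.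

How much bond do those distances amount to? GFN2-xTB gave the bond orders, of Wiberg's kind. The calculation gives an N3-C6 bond order of 0.36 at the transition state, beside a C6-Br1 bond order of 0.53.

What is the barrier? The neural network potential OrbMol v2 gave coordinates and energies. Barriers count from the reactant-side minimum, as gas-phase free energy (low modes after Grimme, 298 K, 1 atm), where nothing else is named. The ring closure has a barrier that comes to 25.9 kcal/mol. The blind forecast of 24.0 kcal/mol for the barrier lies 1.9 kcal/mol under the calculated value. One last question remains: where does the step stand overall? It has a reaction energy that comes to 0.4 kcal/mol from start to end of the path, the products lying together as an ion pair. One starting conformer lies behind the barrier. The potential was fitted to ωB97M-V/def2-TZVPD. The uphill reaction energy belongs to the gas phase. A polar solvent stabilises the ammonium and bromide ions, and there such a ring closure runs downhill.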